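The four-membered ring of `C[C@@:7]1(c2ccc([N+](=O)[O-])cc2)[CH:3]=[CH:1][O:5]1` is made of O5, C1, C3 and C7. Besides its ring bonds to O5 and C3, C7 carries a methyl group and a benzene ring with a nitro group opposite the point of attachment. C1 and C3 each carry one hydrogen and are joined by the ring's double bond, while O5 links C1 to C7. The step as drawn is `C[C@@:7]1(c2ccc([N+](=O)[O-])cc2)[CH:3]=[CH:1][O:5]1>>C/[C:7](c1ccc([N+](=O)[O-])cc1)=[CH:3]/[CH:1]=[O:5]`. As drawn, from left to right, this step is a four-electron ring opening of a 2H-oxete. Reading one side against the other, O5-C7 breaks and the ring is gone. O5-C1 rises to a double bond, C3-C7 rises to a double bond, and C1-C3 drops to a single bond. The methyl group and the nitro-bearing ring stay on C7, and C1 ends as the carbon of an aldehyde group.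

The saddle point and the minima on both sides were optimised at B3LYP-D3(BJ)/def2-SVP, and every other level is a single point on those geometries. How high is the barrier at that level? What do the other two levels give for this saddle point, and for the energy of the whole step? How far does each of them stand from the geometry's own level?

What follows is electronic energy at B3LYP-D3(BJ)/def2-SVP in the gas phase wherever nothing else is named, with each barrier counted from the reactant at its lowest located minimum. For this step the calculation finds a barrier of 22.4 kcal/mol in electronic energy above the reactant at its lowest located minimum at B3LYP-D3(BJ)/def2-SVP in the gas phase. The first single point yields a barrier of 23.2 kcal/mol in electronic energy above the reactant at its lowest located minimum at B3LYP/def2-SVP//B3LYP-D3(BJ)/def2-SVP in the gas phase. The second single point yields a barrier of 26.3 kcal/mol in electronic energy above the reactant at its lowest located minimum at ωB97X-D/6-311+G(d,p)//B3LYP-D3(BJ)/def2-SVP in the gas phase.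

Now the energy of the whole step, from the ring to the open chain. The geometry's own level gives a reaction energy in electronic energy between the separate, relaxed molecules of the two sides at B3LYP-D3(BJ)/def2-SVP in the gas phase that comes to -27.2 kcal/mol. The first single point yields a reaction energy in electronic energy between the separate, relaxed molecules of the two sides at B3LYP/def2-SVP//B3LYP-D3(BJ)/def2-SVP in the gas phase that comes to -27.0 kcal/mol. The second single point yields a reaction energy in electronic energy between the separate, relaxed molecules of the two sides at ωB97X-D/6-311+G(d,p)//B3LYP-D3(BJ)/def2-SVP in the gas phase that comes to -25.4 kcal/mol.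

Each barrier can now be set against the geometry's own level. For the first single point, going from B3LYP-D3(BJ)/def2-SVP to B3LYP/def2-SVP//B3LYP-D3(BJ)/def2-SVP, in electronic energy in the gas phase, moves the barrier, counted from the reactant at its lowest located minimum, by 0.8 kcal/mol, which counts as about the same. For the second, going from B3LYP-D3(BJ)/def2-SVP to ωB97X-D/6-311+G(d,p)//B3LYP-D3(BJ)/def2-SVP, in electronic energy in the gas phase, raises the barrier, counted from the reactant at its lowest located minimum, by 3.9 kcal/mol.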